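What has to be made and what has to be broken in `CO[C:4](=[O:9])[CH-:5][N+:8]#[C:6]CC(C)C>>CO[c:4]1[o:9][c:6](CC(C)C)[n:8][cH:5]1`? As drawn, from left to right, this step is a ring closure of a C-acyl nitrile ylide to an oxazole. One bond is made, C6-O9, and the rest of the drawn change lies in bond orders. Look at the open chain of the reactant. Where does O9 sit? It is the carbonyl oxygen of the ester group, double-bonded to C4, and C4 also carries the methoxy group and is joined to C5. C5 bears one hydrogen and the formal negative charge, and its other neighbour is N8. N8 carries the formal positive charge and a triple bond to C6, and C6 bears the isobutyl group. Now count along the chain from O9 to C6: O9, C4, C5, N8, C6, five atoms, and the new bond joins the two ends. What happens to the drawn bonds along the way? C4-O9 drops to a single bond, C5-C4 rises to a double bond, and C6-N8 drops to a double bond. The product is a neutral five-membered ring closed by C6-O9, with the methoxy group on C4, the isobutyl group on C6 and one hydrogen on C5.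

The two barriers told here count from the reactant at its lowest located minimum; in this class one molecule passes through the saddle point; all at B3LYP-D3(BJ)/def2-SVP, geometries and harmonic frequencies too, as an ideal gas at 298.15 K and 1 atm. To the electronic barrier are added the changes in zero-point energy and thermal enthalpy and the entropy term, which is minus the temperature times the change in entropy. +0.5 kcal/mol: that is the correction of this step, whose barrier is 8.8 kcal/mol in electronic energy and 9.3 kcal/mol in free energy. +1.3 kcal/mol is the entropy term by itself: translation and nearly all rotation of the single molecule carry through to the saddle point unchanged. Among 54 steps of this class the correction runs from 0.0 kcal/mol to +1.6 kcal/mol in four cases of five, with +0.9 kcal/mol as its median; the step told here lies inside that range. With only the electronic barrier of a further step in hand: add 0.9 kcal/mol, keep 0.9 kcal/mol as margin; at least four of five counted steps lay inside. On this step the rule predicts 9.7 kcal/mol, the calculation finds 9.3 kcal/mol, 0.4 kcal/mol away, inside the margin.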